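I start with what is drawn. The diene is `Cl[C:7]1=[CH:1]C[CH:5]=[CH:2]1`. It is a five-membered carbon ring with one methylene group and two double bonds. C7 carries the chlorine. C1 sits next to C7 and bears one hydrogen. C5 and C2 make up the other double bond, each with one hydrogen. The partner is `COC(=O)[CH:3]=[CH2:6]`. Its C3 carries the methyl ester group. Its C6 is a plain methylene end.

Now the product, `COC(=O)[C@@H:3]1[C@@H:1]2C[C@@H:5]([CH:2]=[C:7]2Cl)[CH2:6]1`. I go through the bonds one by one. C1-C3 forms. C5-C6 forms. Two new bonds, then, one at each end of the diene. C1-C7 drops to a single bond. C2-C5 drops to a single bond. C3-C6 drops to a single bond. C7-C2 rises to a double bond, and the chlorine stays on C7. So the carbon next to the chlorine-bearing one meets the carbon that holds the ester.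

At the saddle point the reacting atoms form a ring of six atoms. The diene is s-cis and the approach is exo. The saddle point and the minima on both sides were optimised at B3LYP-D3(BJ)/def2-SVP. Every other level is a single point on those geometries.

I need a convention before any energy: energies are given in electronic energy at B3LYP-D3(BJ)/def2-SVP in the gas phase, unless something else is named, and a barrier is counted from the separated molecules.

What is open? How high is the barrier at the geometry's own level? What does each of the other levels do to that number? And what does the dispersion term contribute?

I take the shifts before the barriers. I begin with the dispersion term, and here at B3LYP-D3(BJ)/def2-SVP, in electronic energy, the D3(BJ) dispersion term lowers the barrier, counted from the separated molecules, by 9.8 kcal/mol. Next I keep that level's name and exchange the basis set: set against B3LYP-D3(BJ)/def2-SVP, B3LYP-D3(BJ)/def2-TZVP//B3LYP-D3(BJ)/def2-SVP raises the barrier, counted from the separated molecules, by 4.3 kcal/mol, both in electronic energy in the gas phase. Then I turn to another name with the starting basis set, where set against B3LYP-D3(BJ)/def2-SVP, ωB97X-D/def2-SVP//B3LYP-D3(BJ)/def2-SVP raises the barrier, counted from the separated molecules, by 4.2 kcal/mol, both in electronic energy in the gas phase. With the other basis set, set against B3LYP-D3(BJ)/def2-SVP, ωB97X-D/def2-TZVP//B3LYP-D3(BJ)/def2-SVP raises the barrier, counted from the separated molecules, by 8.0 kcal/mol, both in electronic energy in the gas phase. One level remains, and for it set against B3LYP-D3(BJ)/def2-SVP, ωB97M-V/def2-TZVP//B3LYP-D3(BJ)/def2-SVP raises the barrier, counted from the separated molecules, by 6.2 kcal/mol, both in electronic energy in the gas phase.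

Now the barriers themselves. For the geometry's own level the calculation finds a 6.7 kcal/mol barrier in electronic energy above the separated molecules at B3LYP-D3(BJ)/def2-SVP in the gas phase. With the dispersion term left out I get a 16.5 kcal/mol barrier in electronic energy above the separated molecules at B3LYP/def2-SVP//B3LYP-D3(BJ)/def2-SVP in the gas phase. The exchange of basis set yields an 11.1 kcal/mol barrier in electronic energy above the separated molecules at B3LYP-D3(BJ)/def2-TZVP//B3LYP-D3(BJ)/def2-SVP in the gas phase. The next single point comes out as a 10.9 kcal/mol barrier in electronic energy above the separated molecules at ωB97X-D/def2-SVP//B3LYP-D3(BJ)/def2-SVP in the gas phase. Its companion is a 14.7 kcal/mol barrier in electronic energy above the separated molecules at ωB97X-D/def2-TZVP//B3LYP-D3(BJ)/def2-SVP in the gas phase. The remaining single point is a 12.9 kcal/mol barrier in electronic energy above the separated molecules at ωB97M-V/def2-TZVP//B3LYP-D3(BJ)/def2-SVP in the gas phase.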